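The one bond that has to break in `C[Si](C)(C)C[C@@:8]1(C)[CH:6]=[CH:5][C:1]1=O>>C[Si](C)(C)C/[C:8](C)=[CH:6]/[CH:5]=[C:1]=O` is C1-C8, the ring bond from the carbonyl carbon to the carbon carrying the methyl group and the trimethylsilylmethyl group. C1-C5 rises to a double bond. C6-C8 rises to a double bond as well, and C5-C6 drops to a single bond. The four-membered ring of the starting material is gone in the product, which is an open chain. C8 keeps its methyl group and its trimethylsilylmethyl group, and C1 keeps its oxygen. C8 is drawn as a stereocentre in the ring and as an alkene carbon in the chain.

As drawn, from left to right, this step is an electrocyclic ring opening of a cyclobutenone to a vinylketene.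

When I read a computed barrier for a step like this, I have three questions. How high is it? From what point on the path is it counted? Does the number stay put when the energy method changes and the structures do not?

What follows is electronic energy at ωB97M-V/def2-TZVP on geometries from B3LYP-D3(BJ)/def2-SVP in the gas phase wherever nothing else is named, with each barrier counted from the reactant at its lowest located minimum. The ring opening faces a barrier above the reactant at its lowest located minimum, in electronic energy at ωB97M-V/def2-TZVP//B3LYP-D3(BJ)/def2-SVP in the gas phase that comes to 28.7 kcal/mol.

Now the starting point. This is one molecule coming apart within itself, so there are no two partners to hold at a distance. The path has a starting point of its own, though, and a count can begin there. Measured that way, the opening shows a barrier above the minimum at the reactant end of the path, in electronic energy at ωB97M-V/def2-TZVP//B3LYP-D3(BJ)/def2-SVP in the gas phase that comes to 28.7 kcal/mol.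

Next comes the energy method, with the geometries left alone. Level after level on the same structures (the saddle point and the minima on both sides, from B3LYP-D3(BJ)/def2-SVP), the barrier in electronic energy above the reactant at its lowest located minimum in the gas phase reads 24.9 kcal/mol at B3LYP-D3(BJ)/def2-SVP, 24.8 kcal/mol at B3LYP-D3(BJ)/6-31G(d), 28.8 kcal/mol at M06-2X/6-31G(d), 29.4 kcal/mol at ωB97X-D/6-311+G(d,p) and 28.7 kcal/mol at ωB97M-V/def2-TZVP.

Three of these methods can be set directly against the one that supplied the geometries. In the first comparison, set against B3LYP-D3(BJ)/def2-SVP, B3LYP-D3(BJ)/6-31G(d)//B3LYP-D3(BJ)/def2-SVP moves the barrier, counted from the reactant at its lowest located minimum, by 0.1 kcal/mol, which counts as about the same, both in electronic energy in the gas phase. In the second, set against B3LYP-D3(BJ)/def2-SVP, M06-2X/6-31G(d)//B3LYP-D3(BJ)/def2-SVP raises the barrier, counted from the reactant at its lowest located minimum, by 3.9 kcal/mol, both in electronic energy in the gas phase. In the third, set against B3LYP-D3(BJ)/def2-SVP, ωB97X-D/6-311+G(d,p)//B3LYP-D3(BJ)/def2-SVP raises the barrier, counted from the reactant at its lowest located minimum, by 4.5 kcal/mol, both in electronic energy in the gas phase.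

That leaves the question of where the opened chain ends up relative to the ring. The ring opening shows a -3.2 kcal/mol reaction energy between the minima at the two ends of the path, in electronic energy at ωB97M-V/def2-TZVP//B3LYP-D3(BJ)/def2-SVP in the gas phase. The geometry's own method gives a -5.9 kcal/mol reaction energy between the minima at the two ends of the path, in electronic energy at B3LYP-D3(BJ)/def2-SVP in the gas phase.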